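In `Fc1ccc([C:2]#[N+:6][O-:5])cc1.C[C:9]#[C:1]Br>>C[c:9]1[c:2](-c2ccc(F)cc2)[n:6][o:5][c:1]1Br`, the bonds to be made are C2-C9 and O5-C1, and no drawn bond is broken outright. As drawn, from left to right, this step is a 1,3-dipolar cycloaddition of a nitrile oxide to an alkyne. The molecule `[O-:5][N+:6]#[C:2]c1ccc(F)cc1` supplies the chain C2, N6, O5: C2 and N6 share a triple bond, N6 bears a positive formal charge, O5 a negative one, and C2 carries a benzene ring with a fluorine atom para to it. The molecule `C[C:9]#[C:1]Br` supplies the triple bond C9-C1, with a methyl group on C9 and a bromine atom on C1. The product `C[c:9]1[c:2](-c2ccc(F)cc2)[n:6][o:5][c:1]1Br` is one neutral molecule built on a five-membered ring in which oxygen and nitrogen are neighbours. The new bond C2-C9 links the aryl-bearing carbon to the methyl-bearing carbon, and the new bond O5-C1 links the oxygen to the bromine-bearing carbon. The former triple bonds C2-N6 and C9-C1 now stand as ring bonds, N6-O5 stands in the ring as well, and the formal charges on N6 and O5 are gone. Electronic energies in the gas phase are used throughout; reaction energies are differences between the separate, relaxed molecules of the two sides; both levels are run on one set of geometries, from B3LYP-D3(BJ)/def2-SVP. For this step the calculation gives a reaction energy of -80.3 kcal/mol at B3LYP-D3(BJ)/def2-SVP and of -75.3 kcal/mol at B3LYP-D3(BJ)/def2-TZVP: the reaction energy shifts by +5.0 kcal/mol. For this class (231 counted steps), the same change of level shifts the reaction energy by +6.5 kcal/mol in the median, by +5.4 kcal/mol to +7.7 kcal/mol in eight of ten; this step, one of those counted, lies under that span. For a further step in this class, add 6.5 kcal/mol to the value at B3LYP-D3(BJ)/def2-SVP, and the result estimates that step's reaction energy at B3LYP-D3(BJ)/def2-TZVP, allowing 1.2 kcal/mol, that span's farthest reach from its median; that margin is on the change of level alone. Applied to this step, the rule turns -80.3 kcal/mol into -73.8 kcal/mol (plus 6.5 kcal/mol), against -75.3 kcal/mol at B3LYP-D3(BJ)/def2-TZVP, a gap of 1.5 kcal/mol, outside the margin.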